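Two bonds have to be made in `C=CC[N:2]=[N+:3]=[N-:5].N#CC[CH:4]=[CH2:8]>>C=CC[N:2]1[N:3]=[N:5][CH2:8][C@H:4]1CC#N`: N2-C4 and N5-C8. Nothing has to be broken outright. I read the two drawn ends once more and commit to what changes. C4-C8 drops to a single bond. N2-N3 drops to a single bond. The terminal double bond in the chain on N2 stays untouched, and so does the cyano group in the side chain on C4. The product holds a ring of five atoms: N2, N3, N5, C8 and C4.

As drawn, from left to right, this step is a 1,3-dipolar cycloaddition of an azide to an alkene.

Now I fix the geometry. The saddle point and the minima on both sides were optimised at B3LYP-D3(BJ)/def2-SVP, and at the saddle point the reacting atoms form a ring of five atoms. Every other level I use is a single point on those geometries. Two things are open, and I write them down plainly. What does a change of level do to the barrier of this one saddle point? And how high is that barrier at each level?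

The level is B3LYP-D3(BJ)/def2-SVP in the gas phase, the energies are given in electronic energy and a barrier is counted from the separated molecules, unless something else is named.

The shifts come first. I take B3LYP/6-31G(d), then M06-2X/def2-TZVP. Set against B3LYP-D3(BJ)/def2-SVP, B3LYP/6-31G(d)//B3LYP-D3(BJ)/def2-SVP raises the barrier, counted from the separated molecules, by 7.4 kcal/mol; both barriers are in electronic energy in the gas phase. I move on to the second of the two. Set against B3LYP-D3(BJ)/def2-SVP, M06-2X/def2-TZVP//B3LYP-D3(BJ)/def2-SVP raises the barrier, counted from the separated molecules, by 9.0 kcal/mol; both barriers are in electronic energy in the gas phase.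

With both shifts noted, I turn to the barriers themselves. One set of structures, the saddle point and the minima on both sides as optimised at B3LYP-D3(BJ)/def2-SVP, gives a barrier in electronic energy above the separated molecules in the gas phase of 11.9 kcal/mol at B3LYP-D3(BJ)/def2-SVP, 19.3 kcal/mol at B3LYP/6-31G(d) and 20.9 kcal/mol at M06-2X/def2-TZVP.

One more quantity remains: the energy of the whole step, end against start. I begin with the level of the geometry, which has a -30.3 kcal/mol reaction energy at B3LYP-D3(BJ)/def2-SVP in the gas phase, in electronic energy, between the separate, relaxed molecules of the two sides. Next I write down a -25.3 kcal/mol reaction energy at B3LYP/6-31G(d)//B3LYP-D3(BJ)/def2-SVP in the gas phase, in electronic energy, between the separate, relaxed molecules of the two sides. The list closes with a -29.2 kcal/mol reaction energy at M06-2X/def2-TZVP//B3LYP-D3(BJ)/def2-SVP in the gas phase, in electronic energy, between the separate, relaxed molecules of the two sides.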